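`CO/[CH:4]=[CH:3]/[CH:1]=[CH2:7].C[C:6](C1CC1)=[S:5]>>CO[C@H:4]1[CH:3]=[CH:1][CH2:7][S:5][C@@:6]1(C)C1CC1`

`CO/[CH:4]=[CH:3]/[CH:1]=[CH2:7].C[C:6](c1ccco1)=[S:5]>>CO[C@@H:4]1[CH:3]=[CH:1][CH2:7][S:5][C@:6]1(C)c1ccco1`

Each of the two reactions drawn here, read from left to right, is a hetero-Diels-Alder reaction of a diene with a thiocarbonyl compound.

The cyclopropyl member and the 2-furyl member start from the same diene, a chain of four carbons with double bonds at C4-C3 and C1-C7. It carries a methoxy group on C4 and ends in a methylene carbon, C7. The partner in each member is a thiocarbonyl compound: C6 is double-bonded to the sulfur S5 and also carries a methyl group.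

The same two bonds form in both members. C4-C6 joins the methoxy-bearing end of the diene to the thiocarbonyl carbon, and C7-S5 joins the methylene end to the sulfur. C6-S5, C4-C3 and C1-C7 each drop to a single bond, and C3-C1 rises to a double bond.

The one changed group sits directly on C6, a reacting atom that takes on the new bond to C4. In the cyclopropyl member it is a saturated ring of three carbons. In the 2-furyl member it is a furan ring of four carbons and one oxygen, attached through the carbon next to that oxygen.

Each product is a ring of six atoms, running C4, C3, C1, C7, S5, C6, with its one double bond at C3-C1. The methoxy group stays on C4, and C6 holds the methyl group and the changed group.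

The barriers are given in electronic energy, in the gas phase; a gap is called only where it is larger than 1.0 kcal/mol; the zero of both barriers is the separated molecules; the geometries come from B3LYP-D3(BJ)/def2-SVP for both levels.

At B3LYP-D3(BJ)/def2-SVP, the cyclopropyl member has a barrier of 9.9 kcal/mol and the 2-furyl member one of 5.8 kcal/mol, a gap of 4.1 kcal/mol with the 2-furyl member as the lower.

The cyclopropyl member comes to a barrier of 16.1 kcal/mol at ωB97M-V/def2-TZVP, the 2-furyl member to one of 11.8 kcal/mol; the 2-furyl member's is the lower by 4.3 kcal/mol.

Set against B3LYP-D3(BJ)/def2-SVP, ωB97M-V/def2-TZVP moves the cyclopropyl member's barrier by +6.2 kcal/mol and the 2-furyl member's by +6.0 kcal/mol; the 2-furyl member's barrier less the cyclopropyl member's makes a gap of -4.1 kcal/mol before the change and of -4.3 kcal/mol after, a move of 0.2 kcal/mol.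

Across 80 counted pairs of 107 reactions in this class, the same change of level moves a barrier by 6.3 kcal/mol in the median and a pair's gap by 0.4 kcal/mol, sizes without sign; eight of ten gaps move by 0.8 kcal/mol or less; 57 of the pairs have a gap that is called at B3LYP-D3(BJ)/def2-SVP: at ωB97M-V/def2-TZVP the order is kept in 50 of these, turned round in none and too close to call in 7; the class's count takes in this pair too.

Should a further pair of this class come up, the estimate of the gap at ωB97M-V/def2-TZVP is the gap at B3LYP-D3(BJ)/def2-SVP, to within 0.8 kcal/mol in eight cases of ten; a single barrier is another matter: its median move, 6.3 kcal/mol, is at least twice the gap's, 0.4 kcal/mol; none of these numbers says how accurate either level is.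

This pair's own move of the gap, 0.2 kcal/mol, lies within the 0.8 kcal/mol that covers eight cases of ten; and the order stands: the lower barrier is the 2-furyl member's at B3LYP-D3(BJ)/def2-SVP and at ωB97M-V/def2-TZVP.

How often such an estimate holds was counted on some computed cases of the class; for further cases it may hold less often.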